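For the step `COc1ccc([C:3](=O)[O:9]/[C:4](C)=[N:5]/C)cc1>>COc1ccc([C:3](=O)[N:5](C)[C:4](C)=[O:9])cc1`, which bonds are made and broken, what stands on each side, and what margin does a further step of this class need?

The step drawn here, read from left to right, is a Mumm rearrangement.

The bond N5-C3 has to be made and the bond O9-C3 has to be broken. On the reactant side stands an acyl imidate. Its C3 is a carbonyl carbon: it bears a doubly bonded oxygen that carries no label, a six-membered benzene ring, and O9. The ring has a methoxy group para to C3. O9 links C3 to C4, and C4 carries a methyl group and a double bond to N5. N5 carries a methyl group and no hydrogen. The chain from N5 runs through C4 and O9 to C3, so N5 and C3 belong to one molecule, and the step has a single reactant and a single product. Neither side bears a formal charge.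

On the product side stands an imide. C3 passes from O9 to N5, and N5 now has three carbon partners: its methyl group, C3 and C4. C4-O9 rises to a double bond, and C4-N5 drops to a single bond. O9, once the link between two carbons, is now a carbonyl oxygen on C4 alone. Two carbonyl groups stand on N5, the one at C3 with the aromatic ring and the one at C4 with the methyl group.

The comparison is of electronic energies in the gas phase; by reaction energy is meant the difference between the reactant and the product, each at its lowest located minimum; the geometries come from B3LYP-D3(BJ)/def2-SVP and stay the same at both levels. The reaction energy of this step is -13.3 kcal/mol at B3LYP/def2-SVP, -15.8 kcal/mol at B3LYP-D3(BJ)/def2-SVP; that is a shift of -2.5 kcal/mol. For this class (147 counted steps), shifts run from -3.3 kcal/mol to -1.1 kcal/mol in eight cases of ten, with a median of -2.5 kcal/mol; this step is among those counted and lies inside that span. With a further step of this class in hand, take 2.5 kcal/mol off its reaction energy at B3LYP/def2-SVP to estimate the one at B3LYP-D3(BJ)/def2-SVP, give or take 1.4 kcal/mol, that span's farthest reach from its median; such a margin covers the move from one level to the other and says nothing of the error left at the second. On this step -13.3 kcal/mol less 2.5 kcal/mol gives -15.8 kcal/mol, which is the value computed at B3LYP-D3(BJ)/def2-SVP to the tenth.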